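The bonds to be made and broken stand in the labelled reaction `C[NH:2]O.[H]/N=[CH:5]\[C:3](=C)C>>[H]/N=[CH:5]\[N:2](C)O.C=[CH:3]C`: H2-C3 and N2-C5 form, N2-H2 and C3-C5 break. In this step, as in every member of its class, a carbon-hydrogen bond forms, a carbon-nitrogen bond forms, a carbon-carbon bond breaks and a hydrogen-nitrogen bond breaks; the members are steps that start from two molecules, all from a public data set and recomputed here. In the steps of one class the same bonds change and the same ones share an atom; the members have at most 10 non-hydrogen atoms. One reactant, `C[NH:2]O`, is a hydroxylamine: its nitrogen N2 carries a methyl group, a hydroxyl group and the hydrogen H2. The other, `[H]/N=[CH:5]\[C:3](=C)C`, is an unsaturated imine. Its imine carbon C5 bears one hydrogen, a double bond to a nitrogen that carries one hydrogen of its own, and a single bond to C3. C3 is the inner carbon of a carbon-carbon double bond, and its remaining neighbours are a methylene end and a methyl group. The two molecules exchange partners: N2 takes the place of C3 on C5, and H2 takes the place of C5 on C3. At the saddle point H2, N2, C5 and C3 make up a ring of four atoms, and each side of that ring is one of the bonds that change. New in the amidine `[H]/N=[CH:5]\[N:2](C)O` is the N2-C5 bond, which gives C5 a nitrogen neighbour bearing the methyl and hydroxyl groups. New in propene, `C=[CH:3]C`, is the H2-C3 bond. Gas phase, electronic energies, barriers from the separated molecules; the geometries come from B3LYP-D3(BJ)/def2-SVP. +6.9 kcal/mol: by so much this step's barrier moves from B3LYP-D3(BJ)/def2-SVP, 68.8 kcal/mol, to ωB97M-V/def2-TZVP, 75.7 kcal/mol. Eight of ten of the 90 steps of its class computed alike show a move between +3.6 kcal/mol and +8.7 kcal/mol, with a median of +7.3 kcal/mol: this step lies inside that span. Take the barrier at B3LYP-D3(BJ)/def2-SVP of a next step computed alike and add the median of its class; the barrier at ωB97M-V/def2-TZVP should lie within 3.7 kcal/mol of that: eight of ten or more of the counted steps lay inside. Left as it stands, this step's 68.8 kcal/mol at B3LYP-D3(BJ)/def2-SVP lies 6.9 kcal/mol from its barrier at ωB97M-V/def2-TZVP; the class's median added gives a sum of 76.1 kcal/mol, 0.4 kcal/mol away: within the allowance. The 90 steps counted include this step.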